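The first thought on seeing `CC(C)/[CH:2]=[S+:7]/[O-:1].N#Cc1cccc([C:3]#[CH:5])c1>>CC(C)[C@H:2]1[S:7][O:1][C:3](c2cccc(C#N)c2)=[CH:5]1` would be that C2 should be the nucleophilic end of the sulfine, with the larger coefficient in the filled frontier orbital. The step drawn here, read from left to right, is a 1,3-dipolar cycloaddition of a sulfine (a thiocarbonyl oxide) to an alkyne. Partner A is `CC(C)/[CH:2]=[S+:7]/[O-:1]`, which bears O1, C2 and S7, and partner B is `[CH:5]#[C:3]c1cccc(C#N)c1`, which bears C3 and C5.

In partner A, S7 is bonded to both O1 and C2, and an isopropyl group stands on C2. In partner B, C3 bears the aryl ring with its cyano group, and C5 is the terminal carbon with its hydrogen. Two bonds form, C2-C5 and O1-C3, and they close a five-membered ring of C2, S7, O1, C3 and C5. C2-S7 drops to a single bond, and C5-C3 drops to a double bond. No bond of the drawing breaks outright, and every atom of both partners ends up in the product. The ring of the product holds S7 and O1 side by side, with C3 and C5 joined by the remaining double bond.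

The forecaster reasoned that O1 would be the less donating end of the sulfine. It reasoned that C5 should carry the larger coefficient of the empty orbital of the alkyne. The forecaster expected C2-C5 to lead the way, since the two largest matching coefficients would meet at those atoms with the least obstruction. The forecaster reasoned that O1-C3 would lag, because the aryl ring should shield C3 and could support partial positive character there. The forecaster pictured an asynchronous transition state, with the carbon-oxygen distance noticeably longer than the carbon-carbon distance. The forecaster assumed that an alkyne would be less reactive than an alkene. It reasoned that the loss of translational and rotational freedom in a step of two molecules would add an entropic penalty to the free energy barrier. The forecaster judged the height of the barrier from these two costs. The transition state should sit at a central position along the path.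

What do the two new contacts look like at the saddle point? In the calculation, the carbon-carbon contact appears as a C2-C5 distance of 2.07 Å at the transition state. The forecast of 2.20 Å for C2-C5 came out 0.13 Å too long, which counts as a hit. Across the other new contact, the optimised structure has an O1-C3 distance of 2.50 Å. The forecast of 2.45 Å for O1-C3 came out 0.05 Å too short, which counts as a hit. The closed ring has a C2-C5 distance of 1.51 Å at the product end of the path and an O1-C3 distance of 1.36 Å.

By bond order is meant the Wiberg bond order in the IAO basis, by charge the IAO charge, at B3LYP-D3(BJ)/def2-SVP. The two new bonds of the saddle point show a bond order of 0.42 for C2-C5 at the transition state and a bond order of 0.18 for O1-C3. In the three bonds already present in the partners, the figures are a bond order of 1.29 for C2-S7, a bond order of 2.44 for C5-C3 and a bond order of 1.20 for S7-O1. How far have the new bonds come at that point? C2-C5 has made 41% of its change in bond order, and O1-C3 has made 17% of its change in bond order. On average the two forming bonds stand at 29% of their change in bond order. The blind forecast that the transition state would be central does not hold: the transition state is early. Along the path the bonds change in one stage, and along the path C2-C5 changes before O1-C3. Charges on the reacting atoms are -0.37 e on C2 at the reactant end of the path and -0.27 e on C2 at the transition state. For the alkyne carbon bearing the ring, the values are -0.03 e on C3 at the reactant end of the path and 0.03 e on C3 at the transition state.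

Turning to the energy of the step, barriers are counted from the separated molecules; unless something else is named they are given in free energy (low modes after Grimme, 1 M), in the gas phase, at ωB97M-V/def2-TZVP//B3LYP-D3(BJ)/def2-SVP. The frontier orbitals of the two partners offer two pairings, and the gap from the HOMO of partner A to the LUMO of partner B at B3LYP-D3(BJ)/def2-SVP, 4.7 eV, is smaller than the gap from the HOMO of partner B to the LUMO of partner A at B3LYP-D3(BJ)/def2-SVP, 5.2 eV. What does the deformation of the partners cost? Reaching the saddle point deforms both of them, and the electronic distortion energy of partner B at B3LYP-D3(BJ)/def2-SVP in the gas phase, 8.2 kcal/mol, is smaller than that of partner A, 12.2 kcal/mol. The two deformed partners then meet with an electronic interaction energy of -11.1 kcal/mol between the two distorted partners at the transition state at B3LYP-D3(BJ)/def2-SVP in the gas phase. The 12.2 kcal/mol of electronic energy to distort partner A, the 8.2 kcal/mol of electronic energy to distort partner B and the electronic interaction energy of -11.1 kcal/mol between them add up to the barrier of 9.3 kcal/mol in electronic energy above the separated molecules at B3LYP-D3(BJ)/def2-SVP in the gas phase. Where does the step end? The calculation places it at a reaction energy in free energy (low modes after Grimme, 1 M) between the separate, relaxed molecules of the two sides at ωB97M-V/def2-TZVP//B3LYP-D3(BJ)/def2-SVP in the gas phase that comes to -37.7 kcal/mol. How high is the pass on the way there? The climb to the saddle point needs a barrier in free energy (low modes after Grimme, 1 M) above the separated molecules at ωB97M-V/def2-TZVP//B3LYP-D3(BJ)/def2-SVP in the gas phase that comes to 32.7 kcal/mol. The blind forecast of 26.0 kcal/mol for the barrier in free energy (low modes after Grimme, 1 M) above the separated molecules at ωB97M-V/def2-TZVP//B3LYP-D3(BJ)/def2-SVP in the gas phase came out 6.7 kcal/mol too low.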